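Take the bonds that have to be made and broken, and read them off the labels in `N#CC1=CC(=O)[CH:2]=[CH:10]C1=O.FC(F)(F)[C:7](=[O:3])[O:4][OH:5]>>N#CC1=CC(=O)[C@H:2]2[C@@H:10](C1=O)[O:5]2.FC(F)(F)[C:7]([OH:3])=[O:4]`.

As drawn, from left to right, this step is an epoxidation of an alkene by a peracid (the Prilezhaev reaction).

Three bonds are made: C2-O5, C10-O5 and H5-O3. Two are broken: O5-H5 and O5-O4. Three bonds change order as drawn: C2-C10 drops to a single bond, C7-O3 drops to a single bond, and O4-C7 rises to a double bond.

What are you looking at on the left? The first molecule is a benzoquinone: a six-membered carbon ring with two ketone groups opposite each other and two ring double bonds, one of which carries a cyano group. The reacting double bond is the other one, C2-C10. Each of its two carbons bears one hydrogen and is bonded to a ketone carbon of the ring. Follow the ring from C10, and you see that its ketone carbon is joined to the carbon with the cyano group. Follow it from C2, and you reach a ketone carbon joined to a ring carbon that bears a hydrogen. The double bond with the cyano group stands unchanged on the right, and so do both ketone groups.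

And the second molecule? It is trifluoroperacetic acid. C7 carries a trifluoromethyl group, the double-bonded O3 and the single-bonded O4. O4 is joined to O5, and O5 carries nothing besides O4 and H5.

What is new on the right? O5 now bridges C2 and C10, closing a three-membered ring, an epoxide, fused to the six-membered ring at the C2-C10 bond; each of these two carbons keeps its hydrogen and now bears O5. The second product is trifluoroacetic acid, in which C7 bears O3 with the former H5 on it and the double-bonded O4.

Counted from the separated molecules; in this class two molecules meet at the saddle point; all at B3LYP-D3(BJ)/def2-SVP, geometries and harmonic frequencies too, as ideal gases at 298.15 K and 1 atm each.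

From electronic to Gibbs free energy a barrier adds three changes: zero-point energy, thermal enthalpy, and entropy times minus the temperature.

In electronic energy 14.9 kcal/mol, in free energy 25.8 kcal/mol: this reaction's correction comes to +10.9 kcal/mol.

By itself the entropy term is +11.6 kcal/mol: two molecules that moved freely are one unit at the saddle point, and that motion is now vibration.

In the 177 reactions counted for this class the median correction is +10.8 kcal/mol, four in five from +10.2 kcal/mol to +11.8 kcal/mol; here it lies inside that range.

A margin of 1.0 kcal/mol around the electronic barrier plus 10.8 kcal/mol took in at least four in five of these reactions: keep it for a further reaction.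

Here: 14.9 kcal/mol plus 10.8 kcal/mol makes 25.7 kcal/mol, against 25.8 kcal/mol computed: 0.1 kcal/mol apart, inside the margin.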